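`C/[N:6]=[N+:4](\C)[N-:3]C(=O)CC#N.C[C:9]#[CH:2]`

One group separates the two reactions: the alkyne partner carries a methyl group on C9 in the methyl member, `[CH:2]#[C:9]C`, and a cyanomethyl group on C9 in the cyanomethyl member, `C#CCC#N`. In going from one to the other, a cyano group replaces one hydrogen of the methyl group. The other partner, `C/[N:6]=[N+:4](\C)[N-:3]C(=O)CC#N`, is common to both, and it brings a chain of three nitrogens, N6, N4 and N3, with a carbonyl side chain on N3 that holds a cyano group of its own.

The two ends of that chain take up the two alkyne carbons. N6-C9 forms at the carbon that bears the varied group, N3-C2 forms at the carbon that bears hydrogen, and a ring of five atoms closes, `C[C:9]1=[CH:2][N:3](C(=O)CC#N)[N:4](C)[N:6]1C` in one case and `C[N:6]1[C:9](CC#N)=[CH:2][N:3](C(=O)CC#N)[N:4]1C` in the other. N6-N4, drawn as a double bond, drops to a single bond in that ring, and C9-C2 drops from a triple bond to a double bond. The varied group therefore stands directly on an atom that gains a bond, with its cyano group one methylene away from C9.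

What does this swap do to the barrier? Does it shift the balance between the two new bonds? And where does each reaction end?

The level is ωB97M-V/def2-TZVP//B3LYP-D3(BJ)/def2-SVP in the gas phase and the energies are given in electronic energy, unless something else is named; a barrier is counted from the separated molecules. Going from the methyl member to the cyanomethyl member lowers the barrier in electronic energy above the separated molecules at ωB97M-V/def2-TZVP//B3LYP-D3(BJ)/def2-SVP in the gas phase by 3.3 kcal/mol, from 13.5 kcal/mol to 10.2 kcal/mol.

Now the two transition states, one member at a time. By bond order is meant the Wiberg bond order in the IAO basis, at B3LYP-D3(BJ)/def2-SVP. The bond at the substituted carbon is N6-C9, and its partner at the other alkyne carbon is N3-C2. How do these two stand with the methyl group on C9? At the transition state of the methyl member, N3-C2 and N6-C9 are about equally far along. And with the cyanomethyl group on C9? N3-C2 and N6-C9 are about equally far along at the transition state of the cyanomethyl member. Where on the path do these saddle points sit? The transition state is early in both members. Set side by side, the two members are about the same in the mean share of their change in bond order that the two forming bonds have made, the share of its change in bond order that N6-C9 has made, the share of its change in bond order that N3-C2 has made and the synchronicity, all at the transition state.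

What about the end of the step, the closed ring against the two starting molecules? The reaction energy in electronic energy between the separate, relaxed molecules of the two sides at ωB97M-V/def2-TZVP//B3LYP-D3(BJ)/def2-SVP in the gas phase for the cyanomethyl member, -63.3 kcal/mol, is lower than that for the methyl member, -60.8 kcal/mol.

The final pair of barriers comes from the method behind the optimised structures, where the barrier in electronic energy above the separated molecules at B3LYP-D3(BJ)/def2-SVP in the gas phase for the methyl member, 7.9 kcal/mol, is higher than that for the cyanomethyl member, 4.5 kcal/mol.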